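Student: In `C[C:9](=[C:2]=O)[NH:6][O:1][CH3:5]>>C/[C:9](=[C:2](\[O-])[CH3:5])[NH+:6]=[O:1]`, what has to happen to the methyl group, and how high is the barrier?

Tutor: Two bonds carry the step: C5-C2 forms and C5-O1 breaks. Read the reactant `C[C:9](=[C:2]=O)[NH:6][O:1][CH3:5]` as drawn. C5 is a methyl carbon bonded to O1, O1 is bonded to N6, N6 bears a hydrogen and is bonded to C9, and C9 carries a methyl group and a double bond to C2. C2 is in turn double-bonded to an oxygen atom. In the product `C/[C:9](=[C:2](\[O-])[CH3:5])[NH+:6]=[O:1]` the methyl group stands on C2, that oxygen atom is now singly bonded to C2 and carries a formal negative charge, and N6 carries a formal positive charge beside a double bond to O1. The atoms C5, O1, N6, C9 and C2 are the reacting atoms, so the transition state holds a ring of five atoms.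

What is open, then? How long are the two bonds to C5 at the saddle point? Which of them has made the greater share of its change? Does the saddle point look like either side?

For the distances, the calculation gives 2.31 Å for C5-C2 and 2.06 Å for C5-O1 at the transition state. To speak of shares we need a measure: the bond orders are of Wiberg's kind, in the IAO basis and the charges are IAO charges, at B3LYP-D3(BJ)/def2-SVP on the data set's geometries. On how far each bond has come, C5-O1 has made 54% of its change in bond order at the transition state, and C5-C2 has made 31% of its change in bond order. In the calculation, C5-O1 is further along than C5-C2 at the transition state. For the pair as a whole, on average the two forming and breaking bonds stand at 42% of their change in bond order at the transition state, and this is a central transition state.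

What of the three bonds that hold the rest of the ring? There the calculation gives N6-O1 with a bond order of 1.21 at the transition state, N6-C9 with a bond order of 1.20 and C9-C2 with a bond order of 1.37.

What charge does the methyl carbon carry between its two partners? The calculation gives C5 with a charge of -0.39 e, O1 with a charge of -0.36 e and C2 with a charge of 0.35 e.

Now the energies, and a word on convention: barriers are counted from the reactant as the data set optimised it on its own; unless something else is named they are given in electronic energy, in the gas phase, at B3LYP-D3/TZVP. The energies are the RGD1 data set's own, at B3LYP-D3/TZVP; the set assigned the saddle point to this reaction with a trained classifier and reports no path followed from it at a DFT level; bond orders and charges are ours, at B3LYP-D3(BJ)/def2-SVP on the data set's geometries. How high is the climb? The calculation gives a barrier of 49.1 kcal/mol in electronic energy at B3LYP-D3/TZVP in the gas phase (above the reactant as the data set optimised it on its own). How do the two sides compare? The calculation gives a reaction energy of -28.1 kcal/mol in electronic energy at B3LYP-D3/TZVP in the gas phase (between the molecules of the two sides, each as the data set optimised it on its own). For the way back, the calculation gives a reverse barrier of 77.2 kcal/mol in electronic energy at B3LYP-D3/TZVP in the gas phase (above the product as the data set optimised it on its own).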